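`COc1ccc([CH:9]=[N+:7]=[N-:2])cc1.C[C:6]#[C:3]Br`

Start with the ring of five atoms at the transition state: C9, N7, N2, C3 and C6. Here is the reaction as drawn, with those labels on it: `COc1ccc([CH:9]=[N+:7]=[N-:2])cc1.C[C:6]#[C:3]Br>>COc1ccc([C@@H:9]2[N:7]=[N:2][C:3](Br)=[C:6]2C)cc1`. Which molecules bring these atoms? One partner is `COc1ccc([CH:9]=[N+:7]=[N-:2])cc1`, a diazo compound. Its chain of C9, N7 and N2 hangs on an aryl ring, and a methoxy group stands para to that chain. C9 carries one hydrogen and the aryl ring, N7 bears the formal positive charge, and N2 bears the formal negative charge. The other partner is `C[C:6]#[C:3]Br`, an alkyne. Its triple bond joins C6, which carries a methyl group, to C3, which carries the bromine.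

Now read the right-hand side, `COc1ccc([C@@H:9]2[N:7]=[N:2][C:3](Br)=[C:6]2C)cc1`. Which end goes where? N2 binds the bromine carbon, and C9 binds the methyl carbon. Two bonds form, C9-C6 and N2-C3. You can walk round the new ring and see what the other bonds become. C9-N7 drops to a single bond, and C6-C3 goes from a triple bond to a double bond. N7-N2 is drawn as a double bond on both sides of the arrow. No atom leaves: everything the two partners brought is still there in the product. The formal charges are gone, and each atom is neutral as drawn. C9 now holds four different groups: its hydrogen, the aryl ring, N7 and C6. The product is drawn as one mirror form of that centre.

How high is the barrier to this closure? No structure was relaxed in a solvent: each number there rests on single points at the gas-phase geometries and is set against the gas phase; energies are electronic, at B3LYP-D3(BJ)/def2-SVP, the barrier counted from the complex of the two partners; 0.5 kcal/mol or less counts as about the same. The calculation puts the closure at a barrier of 19.4 kcal/mol in the gas phase. In acetonitrile the conductor-like model lowers the barrier by 0.4 kcal/mol and SMD lowers it by 0.9 kcal/mol: the first counts as about the same as in the gas phase. In toluene the conductor-like model lowers the barrier by 0.1 kcal/mol and SMD lowers it by 0.6 kcal/mol: the first counts as about the same as in the gas phase. In the conductor-like model the barrier comes out about the same in acetonitrile and in toluene: 0.3 kcal/mol apart. Charges are IAO charges. The labelled atoms are C9 of the diazo chain, its two nitrogens N7 and N2, and the two alkyne carbons C6 and C3; at them C9-C6 and N2-C3 form, C9-N7 drops to a single bond, and C6-C3 goes from a triple bond to a double bond. Signs aside, the labelled atoms bear 0.20 e less charge at the transition state than at the reactant end of the path. Of every 100 steps computed alike whose labelled atoms bear over 0.10 e less charge, signs aside, at the transition state, acetonitrile in the conductor-like model lowers the barrier in 31, leaves it about the same in 35 and raises it in 34: this step is one of the 35 with about the same barrier; in SMD acetonitrile lowers this step's barrier.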